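Study notes, azimine plus alkyne. What the forecaster had: the two structures, the bonds that change, the level, the medium and the question. What it lacked: every number of the calculation.

The step as drawn is `C/[N:6]=[N+:3](\C)[N-:7]C1CCC1.Cl[C:4]#[CH:8]>>C[N:6]1[N:3](C)[N:7](C2CCC2)[CH:8]=[C:4]1Cl`.

The step drawn here, read from left to right, is a 1,3-dipolar cycloaddition of an azimine to an alkyne.

Partner A is `C/[N:6]=[N+:3](\C)[N-:7]C1CCC1`, which bears N3, N6 and N7, and partner B is `[CH:8]#[C:4]Cl`, which bears C4 and C8.

Reading the drawing: N3 stands in the middle of the chain of three nitrogens, with a methyl group and the formal positive charge. N6 carries a methyl group and a double bond to N3. N7 carries the cyclobutyl group and the formal negative charge. On the alkyne, C4 bears the chlorine and C8 bears the hydrogen. Two bonds form, N6-C4 and N7-C8, and the product has a five-membered ring made of N6, N3, N7, C8 and C4. N6-N3 drops to a single bond, and C4-C8 is drawn as a double bond in the product.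

The forecaster reasoned that the formal negative charge should make N7 the nucleophilic end of the azimine, with N6 the weaker end. The forecaster thought that the chlorine on C4 should make C8 the landing site for a nucleophile. From that pairing one would expect N7-C8 to be clearly shorter than N6-C4 at the transition state, with both forming bonds long. The forecaster pictured the ring closure as strongly energy-releasing, and it reasoned that the transition state should therefore be early. The forecaster judged the azimine a reactive species and the alkyne reasonably activated, and it concluded that the barrier from the complex of the two partners should be easy to cross.

Now the calculation, energies to begin with: unless something else is named, an energy here is an electronic energy at ωB97M-V/def2-TZVP on geometries from B3LYP-D3(BJ)/def2-SVP in the gas phase, and a barrier is counted from the complex of the two partners. One look at the climb is a barrier of 11.3 kcal/mol in electronic energy above the separated molecules at B3LYP-D3(BJ)/def2-SVP in the gas phase. The figure for the step from its complex is a barrier of 20.4 kcal/mol in electronic energy above the complex of the two partners at ωB97M-V/def2-TZVP//B3LYP-D3(BJ)/def2-SVP in the gas phase. The blind forecast of 12.0 kcal/mol for the barrier in electronic energy above the complex of the two partners at ωB97M-V/def2-TZVP//B3LYP-D3(BJ)/def2-SVP in the gas phase came out 8.4 kcal/mol too low.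

The whole step comes to a -49.2 kcal/mol reaction energy in electronic energy between the minima at the two ends of the path at ωB97M-V/def2-TZVP//B3LYP-D3(BJ)/def2-SVP in the gas phase.

What goes into the climb? Reshaping the partners has its price: the electronic distortion energy of partner A at B3LYP-D3(BJ)/def2-SVP in the gas phase, 15.0 kcal/mol, is larger than that of partner B, 13.4 kcal/mol. Once distorted, the two meet with an electronic interaction energy of -17.2 kcal/mol between the two distorted partners at the transition state at B3LYP-D3(BJ)/def2-SVP in the gas phase. On the orbital side, the gap from the HOMO of partner B to the LUMO of partner A at B3LYP-D3(BJ)/def2-SVP, 6.9 eV, is larger than the gap from the HOMO of partner A to the LUMO of partner B at B3LYP-D3(BJ)/def2-SVP, 6.5 eV.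

Next, the geometry of the saddle point. The optimised structure has an N6-C4 distance of 2.15 Å at the transition state. The forecast of 2.45 Å for N6-C4 came out 0.30 Å too long.

The other new bond comes in with an N7-C8 distance of 2.23 Å. The forecast of 2.15 Å for N7-C8 came out 0.08 Å too short, which counts as a hit.

Set side by side, N6-C4 at the transition state, 2.15 Å, is shorter than N7-C8, 2.23 Å. The forecast that N7-C8 would be clearly shorter than N6-C4 does not hold.

Then the electronic side of the same structure. Charges are IAO charges and bond orders are Wiberg bond orders in the IAO basis, at B3LYP-D3(BJ)/def2-SVP. The new bonds show a bond order of 0.33 for N6-C4 at the transition state and a bond order of 0.30 for N7-C8. The bonds of the reacting frame stand at a bond order of 1.30 for N6-N3, a bond order of 1.33 for N3-N7 and a bond order of 2.46 for C4-C8.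

Along the path the bonds change in one stage, and N6-C4 and N7-C8 are about equally far along at the transition state. The measure of balance is a synchronicity of 0.99 at the transition state. On average the two forming bonds stand at 30% of their change in bond order at the transition state.

The blind forecast that the transition state would be early holds: the saddle point is early.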